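`C/[CH:1]=[C:5](\N)O[CH:7]=[O:9]`

How much does the barrier of this step differ from one level of theory to another?

Start with the ring of atoms in which the bonds change: at the saddle point, C1, C5, C7 and O9 form a ring of four atoms. Look at the reactant, `C/[CH:1]=[C:5](\N)O[CH:7]=[O:9]`. C1 carries a methyl group and is joined to C5 by a double bond. C5 carries an amino group and an oxygen atom, and that oxygen links it to C7, which holds O9 by a double bond. Two bonds form in this step, C5-C7 and C1-O9. C5-C1 drops to a single bond, and C7-O9 drops to a single bond. In the product, `C[C@@H:1]1[O:9][C@H:7]2O[C@:5]21N`, the oxygen between C5 and C7 stays bonded to both carbons and closes a three-membered ring with them.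

The saddle point and the minima on both sides were optimised at B3LYP-D3(BJ)/def2-SVP. The two other levels are single points on those structures. So there are three questions to ask of each level. How high is the barrier? What is the reaction energy? How far does the barrier at each other level stand from the one at the level of the optimisation?

Barriers are counted from the minimum at the reactant end of the path; unless something else is named they are given in electronic energy, in the gas phase, at B3LYP-D3(BJ)/def2-SVP. For this step, the calculation finds an 82.9 kcal/mol barrier in electronic energy above the minimum at the reactant end of the path at B3LYP-D3(BJ)/def2-SVP in the gas phase. Between reactant and product it gives a reaction energy in electronic energy between the minima at the two ends of the path at B3LYP-D3(BJ)/def2-SVP in the gas phase that comes to 43.1 kcal/mol.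

Now take M06-2X/def2-TZVP. For the climb, this step shows an 83.1 kcal/mol barrier in electronic energy above the minimum at the reactant end of the path at M06-2X/def2-TZVP//B3LYP-D3(BJ)/def2-SVP in the gas phase. Reactant and product are then separated by a reaction energy in electronic energy between the minima at the two ends of the path at M06-2X/def2-TZVP//B3LYP-D3(BJ)/def2-SVP in the gas phase that comes to 37.2 kcal/mol. Set against B3LYP-D3(BJ)/def2-SVP, M06-2X/def2-TZVP//B3LYP-D3(BJ)/def2-SVP moves the barrier, counted from the minimum at the reactant end of the path, by 0.1 kcal/mol, which counts as about the same, both in electronic energy in the gas phase.

One level remains. Here the step has an 80.1 kcal/mol barrier in electronic energy above the minimum at the reactant end of the path at ωB97M-V/def2-TZVP//B3LYP-D3(BJ)/def2-SVP in the gas phase. For reactant and product the computed value is a reaction energy in electronic energy between the minima at the two ends of the path at ωB97M-V/def2-TZVP//B3LYP-D3(BJ)/def2-SVP in the gas phase that comes to 36.3 kcal/mol. Set against B3LYP-D3(BJ)/def2-SVP, ωB97M-V/def2-TZVP//B3LYP-D3(BJ)/def2-SVP lowers the barrier, counted from the minimum at the reactant end of the path, by 2.9 kcal/mol, both in electronic energy in the gas phase.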